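`C[C@H:6]1[CH:7]=[C:9](C2CCC2)[CH2:5][S:8]1(=O)=O>>C/[CH:6]=[CH:7]/[C:9](C1CCC1)=[CH2:5].O=[S:8]=O`

`C[C@@H:6]1[CH:7]=[C:9](Br)[CH2:5][S:8]1(=O)=O>>C/[CH:6]=[CH:7]/[C:9](Br)=[CH2:5].O=[S:8]=O`

Taken from left to right as drawn, each of the two reactions is a cheletropic loss of sulfur dioxide from a 3-sulfolene to a diene.

The cyclobutyl member and the bromo member share one reacting frame. On the left-hand side of each stands a single molecule, a five-membered ring of S8, C6, C7, C9 and C5, with two oxygen atoms on S8, a methyl group on C6 and a double bond between C7 and C9. On the right-hand side of each stand two molecules: sulfur dioxide, which holds S8 and its two oxygen atoms, and an open-chain diene with the carbon sequence C6, C7, C9, C5. The C6-S8 and C5-S8 bonds are lost. The right-hand side has two double bonds that the left-hand side lacks: C6-C7 rises to a double bond and C9-C5 rises to a double bond, while C7-C9 drops to a single bond. The one group that is changed is a cyclobutyl ring, joined through one of its carbon atoms, in the cyclobutyl member and a bromine atom in the bromo member. On each side that group sits on C9, itself an atom of the C7-C9 and C9-C5 bonds, and next to C5, one of the two carbon atoms bonded to S8 on the left-hand side.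

Which member has the lower, that is the more negative, reaction energy is said only for differences above 1.0 kcal/mol; either member's reaction energy is a difference between the separate, relaxed molecules of the two sides: right-hand side less left-hand side; only the level changes; the reaction energies stay electronic and in the gas phase; reactants and products keep the structures optimised at B3LYP-D3(BJ)/def2-SVP, at whichever level their energy is computed. The cyclobutyl member has a reaction energy of 17.9 kcal/mol at M06-2X/def2-TZVP, the bromo member one of 14.5 kcal/mol: a difference of 3.4 kcal/mol, and the bromo member lies lower. Taken at ωB97M-V/def2-TZVP, the reaction energy is 18.8 kcal/mol in the cyclobutyl member's case and 15.2 kcal/mol in the bromo member's: a difference of 3.6 kcal/mol, and the bromo member lies lower. On paper, the bromo member's reaction forwards and the cyclobutyl member's backwards add up to an exchange, whose energy is the bromo member's reaction energy less the cyclobutyl member's. On going from M06-2X/def2-TZVP to ωB97M-V/def2-TZVP the reaction energy of the cyclobutyl member shifts by +0.9 kcal/mol, the one of the bromo member by +0.7 kcal/mol; that takes the difference from -3.4 kcal/mol to -3.6 kcal/mol: a change of 0.2 kcal/mol. For 438 counted pairs from 294 reactions of the class, by size, reaction energies shift by 0.9 kcal/mol in the median and differences change by 0.2 kcal/mol; eight in ten differences change by no more than 0.5 kcal/mol; of 333 pairs with a lower member at M06-2X/def2-TZVP, that member is still the lower at ωB97M-V/def2-TZVP in 314, the other one in none, and the call is too close in 19; this pair is one of the pairs counted for the class. On a further pair from this class, carry the difference at M06-2X/def2-TZVP over unchanged; eight times out of ten the difference at ωB97M-V/def2-TZVP lies within 0.5 kcal/mol of that; of the 333 ranked pairs the ranking survives in 314; for a single reaction energy the median shift is 0.9 kcal/mol: at least twice a difference's 0.2 kcal/mol; agreement between the two settings is counted; the accuracy of either level is a separate matter. In this pair the difference changes by 0.2 kcal/mol, within the rule's 0.5 kcal/mol; at M06-2X/def2-TZVP as at ωB97M-V/def2-TZVP, the lower reaction energy belongs to the bromo member.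

How often such an estimate holds was counted on some computed cases of the class; for further cases it may hold less often.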